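The question is how high the barrier of the step `C[C:5](C)=[S+:3][O-:6].C[C:7]#[C:9]c1ccc(Br)cc1>>C[C:5]1(C)[S:3][O:6][C:9](c2ccc(Br)cc2)=[C:7]1C` stands and what its number depends on.

On the left, C5 carries two methyl groups and a double bond to S3, and S3 bears O6, with a formal positive charge on S3 and a formal negative charge on O6. In the alkyne, C7 carries a methyl group and C9 carries a bromophenyl ring, and a triple bond joins C7 and C9. The bromine stands opposite the point of attachment on that ring. Two bonds form, C5-C7 and O6-C9. C5-S3 drops to a single bond, and C7-C9 is a double bond in the product. The ring of the product holds five atoms: C5, S3, O6, C9 and C7.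

The step drawn here, read from left to right, is a 1,3-dipolar cycloaddition of a sulfine (a thiocarbonyl oxide) to an alkyne.

From the structures one would expect a cost for bending the linear alkyne toward the ring geometry. The forecaster reasoned that the methyl pair on C5 and the methyl group on C7 would add a further price at the new carbon-carbon bond. The forecaster judged that a sulfine would be no especially reactive dipole because its sulfur-centred pi system should be weak. For the overall change, the forecaster reasoned that two new sigma bonds would replace a weak carbon-sulfur pi bond and one alkyne pi bond. It expected the conjugated double bond in the ring to help, but it expected the weak sulfur-oxygen single bond and the quaternary carbon to temper the gain.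

Unless something else is named, an energy here is an electronic energy at ωB97M-V/def2-TZVP on geometries from B3LYP-D3(BJ)/def2-SVP in the gas phase, and a barrier is counted from the complex of the two partners.

For this ring closure the calculation gives a barrier in electronic energy above the complex of the two partners at ωB97M-V/def2-TZVP//B3LYP-D3(BJ)/def2-SVP in the gas phase that comes to 32.7 kcal/mol. Concerning the height of this saddle point, the blind forecast of 23.0 kcal/mol for the barrier in electronic energy above the complex of the two partners at ωB97M-V/def2-TZVP//B3LYP-D3(BJ)/def2-SVP in the gas phase came out 9.7 kcal/mol too low.

One saddle point can carry several numbers. With the saddle point and the minima on both sides kept as optimised at B3LYP-D3(BJ)/def2-SVP, the barrier in electronic energy above the complex of the two partners in the gas phase comes to 26.1 kcal/mol at B3LYP-D3(BJ)/def2-SVP, 25.1 kcal/mol at B3LYP-D3(BJ)/6-31G(d), 29.3 kcal/mol at PBE0-D3(BJ)/def2-TZVP, 35.1 kcal/mol at ωB97X-D/def2-TZVP and 32.7 kcal/mol at ωB97M-V/def2-TZVP. Seen as a shift, going from B3LYP-D3(BJ)/def2-SVP to PBE0-D3(BJ)/def2-TZVP//B3LYP-D3(BJ)/def2-SVP, in electronic energy in the gas phase, raises the barrier, counted from the complex of the two partners, by 3.1 kcal/mol. Likewise, going from B3LYP-D3(BJ)/def2-SVP to ωB97X-D/def2-TZVP//B3LYP-D3(BJ)/def2-SVP, in electronic energy in the gas phase, raises the barrier, counted from the complex of the two partners, by 9.0 kcal/mol.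

What remains is where the step leads. The path ends with a reaction energy of -38.5 kcal/mol in electronic energy between the minima at the two ends of the path at ωB97M-V/def2-TZVP//B3LYP-D3(BJ)/def2-SVP in the gas phase. The blind forecast of -35.0 kcal/mol for the reaction energy in electronic energy between the minima at the two ends of the path at ωB97M-V/def2-TZVP//B3LYP-D3(BJ)/def2-SVP in the gas phase came out 3.5 kcal/mol too high. The same path carries a reaction energy of -44.6 kcal/mol in electronic energy between the minima at the two ends of the path at B3LYP-D3(BJ)/def2-SVP in the gas phase.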